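I start with what is drawn. The dipole is `CC(=O)[CH:5]=[N+:1]=[N-:7]`. An acetyl group sits on C5. N1 is the middle atom and carries the positive charge, and N7 is the terminal nitrogen with the negative charge. The alkene is `CCC/[CH:9]=[CH:4]/C`. C4 carries a methyl group and C9 carries a propyl group. Each alkene carbon also has one hydrogen.

Now the fork. I see two ways to join the ends. One way is `CC(=O)[CH:5]=[N+:1]=[N-:7].CCC/[CH:9]=[CH:4]/C>>CCC[C@@H:9]1[N:7]=[N:1][C@@H:5](C(C)=O)[C@H:4]1C`. C5-C4 forms and N7-C9 forms, so a ring of five atoms closes. C5-N1 drops to a single bond, and so does C4-C9. I call that path 1. Path 2 makes the same two bonds and ends in another stereoisomer, `CCC[C@H:9]1[N:7]=[N:1][C@@H:5](C(C)=O)[C@@H:4]1C`. Paths 3 and 4 join the ends the other way round. There C5-C9 forms and N7-C4 forms. Path 3 ends in `CCC[C@H]1[C@H](C)N=N[C@@H]1C(C)=O` and path 4 ends in `CCC[C@H]1[C@H](C)N=N[C@H]1C(C)=O`. I note that all four transition states have the acetyl carbonyl group s-trans to the C5-N1 double bond, and each has a ring of five reacting atoms.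

What should the structures alone give? The forecaster reasoned that the two alkene ends were nearly alike electronically and that size would decide. It reasoned that C5, with its acetyl group, should bond to the carbon with the smaller group. It expected that forming C5-C4 would be a little better than forming C5-C9. The forecaster judged that the facial choice would matter more. It reasoned that path 2 would put the acetyl group opposite the methyl group and that path 1 would put them on the same face. It reasoned that path 3 would set the acetyl group anti to the propyl group and that path 4 would set them syn. The forecaster thought that an acetyl group passing over an alkyl group would suffer a repulsion. The forecaster expected that the barriers would rise in the order path 2, path 3, path 1, path 4.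

From here on, what follows is electronic energy at ωB97M-V/def2-TZVP on geometries from B3LYP-D3(BJ)/def2-SVP in the gas phase, with each barrier counted from the separated molecules, wherever nothing else is named. The barriers now. The blind forecast that the barriers would rise in the order path 2, path 3, path 1 and path 4 stays open: the calculation does not settle it: in rising order of the barrier in electronic energy above the separated molecules at ωB97M-V/def2-TZVP//B3LYP-D3(BJ)/def2-SVP in the gas phase: path 3, 20.0 kcal/mol, and path 2, 20.2 kcal/mol, and path 4, 20.5 kcal/mol, and path 1, 20.7 kcal/mol, about the same.

Next I walk to each transition state. The bond orders are of Wiberg's kind, in the IAO basis, at B3LYP-D3(BJ)/def2-SVP. I begin with the optimised structure that has 2.27 Å for C5-C4 and 2.16 Å for N7-C9 at the transition state of path 1. C5-C4 stands at 36% of its change in bond order, and N7-C9 stands at 37% of its change in bond order. I move to the stereoisomeric partner, with 2.24 Å for C5-C4 and 2.19 Å for N7-C9 at the transition state of path 2. C5-C4 stands at 35% of its change in bond order, and N7-C9 stands at 35% of its change in bond order. I cross to the other pair of bonds, and I find 2.23 Å for C5-C9 and 2.19 Å for N7-C4 at the transition state of path 3. C5-C9 stands at 35% of its change in bond order, and N7-C4 stands at 35% of its change in bond order. The remaining structure has 2.26 Å for C5-C9 and 2.16 Å for N7-C4 at the transition state of path 4. C5-C9 stands at 36% of its change in bond order, and N7-C4 stands at 36% of its change in bond order.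

Does either new bond run in front? At the transition state of path 1, N7-C9 and C5-C4 are about equally far along, and N7-C9 and C5-C4 are about equally far along at the transition state of path 2. Likewise, at the transition state of path 3, C5-C9 and N7-C4 are about equally far along, and at the transition state of path 4, N7-C4 and C5-C9 are about equally far along. Where do these saddle points sit on the path? The transition state is early in all four paths.

I return to the barriers and set them side by side. The barrier in electronic energy above the separated molecules at ωB97M-V/def2-TZVP//B3LYP-D3(BJ)/def2-SVP in the gas phase of path 3 and that of path 2 lie 0.2 kcal/mol apart, which counts as about the same. Path 3 and path 2 lie too close to name a winner. Across the series I find a range of 0.7 kcal/mol between the lowest and the highest value of the barrier in electronic energy above the separated molecules at ωB97M-V/def2-TZVP//B3LYP-D3(BJ)/def2-SVP in the gas phase in the series.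

The products come next. In rising order of the reaction energy in electronic energy between the separate, relaxed molecules of the two sides at ωB97M-V/def2-TZVP//B3LYP-D3(BJ)/def2-SVP in the gas phase: path 3, -33.9 kcal/mol, and path 2, -33.5 kcal/mol, about the same; path 1, -31.7 kcal/mol, and path 4, -31.5 kcal/mol, about the same.

I take one more look at the same four saddle points. The calculation comes to a barrier on path 1 of 16.6 kcal/mol in electronic energy above the separated molecules at B3LYP-D3(BJ)/def2-SVP in the gas phase and a barrier on path 2 of 16.3 kcal/mol in electronic energy above the separated molecules at B3LYP-D3(BJ)/def2-SVP in the gas phase. Beside them stand a barrier on path 3 of 16.1 kcal/mol in electronic energy above the separated molecules at B3LYP-D3(BJ)/def2-SVP in the gas phase and a barrier on path 4 of 16.4 kcal/mol in electronic energy above the separated molecules at B3LYP-D3(BJ)/def2-SVP in the gas phase.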